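`C[N+:8](=[CH2:1])[N-:3]C(=O)C(F)(F)F.FC(F)(F)[C:6]#[CH:7]>>C[N:8]1[CH2:1][C:6](C(F)(F)F)=[CH:7][N:3]1C(=O)C(F)(F)F`

`C[N+:8](=[CH2:1])[N-:3]C(=O)C(F)(F)F.CC[C:6]#[CH:7]>>CC[C:6]1=[CH:7][N:3](C(=O)C(F)(F)F)[N:8](C)[CH2:1]1`

As drawn, from left to right, either reaction is a 1,3-dipolar cycloaddition of an azomethine imine to an alkyne.

The two structures differ in one group, the one on C6: a trifluoromethyl group in the trifluoromethyl member, an ethyl group in the ethyl member. Everything else in the drawings is shared. The molecule common to both members is the azomethine imine, a three-atom chain of C1, N8 and N3. C1 is a methylene end, joined by a double bond to N8. N8 carries a methyl group and the formal positive charge. N3, bound to N8, carries the formal negative charge and a trifluoroacetyl group, whose carbonyl carbon stands directly on N3. The other molecule is a terminal alkyne: C7 bears a hydrogen, and C6, the inner carbon of the triple bond, bears the varied group. In both members two bonds form, C1-C6 and N3-C7, and no bond is drawn as breaking. C1-N8 drops to a single bond, and C6-C7 drops from a triple to a double bond. The varied group stands directly on a reacting atom: C6 is one end of the new bond C1-C6. Each product is a neutral five-membered ring that holds two neighbouring nitrogen atoms and one carbon-carbon double bond. In it, N3 keeps the trifluoroacetyl group, N8 keeps the methyl group, C1 is a methylene carbon, and C6, doubly bonded to C7, keeps the group of its member.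

Which barrier is the lower is said only for gaps over 1.0 kcal/mol; the two barriers have the same kind of zero: the separated molecules; the energies at both levels rest on the geometries optimised at B3LYP-D3(BJ)/def2-SVP; the barriers are given in electronic energy, in the gas phase. The trifluoromethyl member's barrier stands at 8.4 kcal/mol and the ethyl member's at 14.4 kcal/mol at M06-2X/def2-TZVP; the gap is 6.0 kcal/mol, and the lower barrier is the trifluoromethyl member's. The trifluoromethyl member comes to a barrier of 7.7 kcal/mol at ωB97M-V/def2-TZVP, the ethyl member to one of 13.5 kcal/mol; between the two lies a gap of 5.8 kcal/mol, the trifluoromethyl member being the lower. With the change of level the trifluoromethyl member's barrier moves by -0.7 kcal/mol and the ethyl member's by -0.9 kcal/mol: the gap (the ethyl member's barrier less the trifluoromethyl member's) goes from +6.0 kcal/mol to +5.8 kcal/mol and so moves by 0.2 kcal/mol. Across 158 counted pairs of 167 reactions in this class, barriers move by 1.0 kcal/mol in the median, gaps by 0.2 kcal/mol, each taken without its sign; in eight of ten pairs the gap moves by 0.3 kcal/mol at most; among the 119 pairs with a called gap at M06-2X/def2-TZVP the order is the same at ωB97M-V/def2-TZVP for 119, the other way round for none and too close to call for none; this pair is one of those counted. With a further pair of the class in view, carry the gap over from M06-2X/def2-TZVP to ωB97M-V/def2-TZVP unchanged and allow 0.3 kcal/mol, which covers eight cases of ten; the barriers themselves move at least twice as far: 1.0 kcal/mol in the median against 0.2 kcal/mol; none of these numbers says how accurate either level is. With 0.2 kcal/mol, the move of this pair's gap lies within the allowance of 0.3 kcal/mol; the pair's order holds: the trifluoromethyl member has the lower barrier at M06-2X/def2-TZVP and at ωB97M-V/def2-TZVP.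

How often such an estimate holds was counted on some computed cases of the class; for further cases it may hold less often.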